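Question: how does the ring-closing addition `[CH:7]#[N+:2][NH-:8].O=C(C(F)(F)F)[CH:5]=[CH2:6]>>O=C(C(F)(F)F)[C@H:5]1[NH:8][N:2]=[CH:7][CH2:6]1` run, how far have its new bonds come at the transition state, and how high is the barrier?

To name the molecules, partner A is `[CH:7]#[N+:2][NH-:8]`, which bears N2, C7 and N8, and partner B is `[CH2:6]=[CH:5]C(=O)C(F)(F)F`, which bears C5 and C6. In partner A the chain runs from C7, which carries one hydrogen, through the formally cationic N2 to the formally anionic N8, which also carries one hydrogen. In partner B the methylene end is C6. Its neighbour C5 bears the carbonyl group, and a trifluoromethyl group sits on the other side of that carbonyl. Two bonds form: C7-C6 is a new bond, and N8-C5 is a new bond. As drawn, C7-N2 drops to a double bond and C6-C5 drops to a single bond. The product is a ring of five atoms, `O=C([C@@H:5]1[CH2:6][CH:7]=[N:2][NH:8]1)C(F)(F)F`, and C5 becomes a stereocentre. The reacting atoms form a ring of five atoms at the transition state, with the enone s-cis.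

The forecaster reasoned that the carbonyl and the trifluoromethyl group pull electron density out of the alkene. It thought that the empty orbital of the alkene would weigh most on the methylene end, and that the filled orbital of the three-atom chain would weigh most on its carbon end. The carbon-carbon contact was therefore expected to be further developed at the transition state than the nitrogen-carbon contact. The forecaster argued that the nitrogen end should trail because its carbon is the more substituted one and should have the smaller coefficient. Such a pairing should need only a low climb from the complex, the forecaster concluded.

The optimised saddle point has 2.25 Å for C7-C6 and 2.65 Å for N8-C5 at the transition state. For the carbon-carbon distance, the forecast of 2.18 Å for C7-C6 is 0.07 Å shorter than the calculated value and counts as a hit. The forecast of 2.48 Å for N8-C5 is 0.17 Å shorter than the calculated value. A word on terms: by bond order is meant the Wiberg bond order in the IAO basis, by charge the IAO charge, at B3LYP-D3(BJ)/def2-SVP. By that count C7-C6 has covered 26% of the way to its product bond order at the transition state, while N8-C5 has covered 12% of the way to its product bond order. On the matter of which bond stands where at that point, the blind forecast that C7-C6 would be further along than N8-C5 at the transition state has the numbers leaning in its favour: they put C7-C6 ahead, though not by enough on every measure for a firm call. Followed from end to end, along the path N8-C5 lags behind C7-C6, and the path has a single stage.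

Which partner gives electrons? In the calculation partner A has given up 0.16 e of charge at the transition state.

Now the energies: what follows is electronic energy at ωB97M-V/def2-TZVP on geometries from B3LYP-D3(BJ)/def2-SVP in the gas phase wherever nothing else is named, with each barrier counted from the complex of the two partners. The climb comes out as a 4.8 kcal/mol barrier in electronic energy above the complex of the two partners at ωB97M-V/def2-TZVP//B3LYP-D3(BJ)/def2-SVP in the gas phase. Set against this, the blind forecast of 9.0 kcal/mol for the barrier in electronic energy above the complex of the two partners at ωB97M-V/def2-TZVP//B3LYP-D3(BJ)/def2-SVP in the gas phase lies 4.2 kcal/mol over the calculated value. The step ends with a reaction energy of -59.3 kcal/mol in electronic energy between the minima at the two ends of the path at ωB97M-V/def2-TZVP//B3LYP-D3(BJ)/def2-SVP in the gas phase.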